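Let us start with the reaction as drawn on the board: `O=[S:4]1CCCC1.Fc1cc(F)cc([C:7](=[O:9])[O:8][OH:2])c1>>O=[S:4]1(=[O:2])CCCC1.Fc1cc(F)cc([C:7]([OH:9])=[O:8])c1`

The sulfoxide is a five-membered ring of one sulfur and four carbons. S4 carries one oxygen and the two ring methylene groups beside it. In the other partner, C7 bears a benzene ring with two fluorines, a doubly bonded O9, and O8. O8 is joined to O2, and O2 carries H2.

Now we read across the arrow. S4-O2 forms, and O2-O8 breaks. O2-H2 breaks, and H2-O9 forms. On the acid side of the products, O8-C7 rises to a double bond and C7-O9 drops to a single bond.

As drawn, from left to right, this step is an oxidation of a sulfoxide to a sulfone by a peracid. The barrier is computed for the neutral sulfoxide and the neutral peracid in the gas phase, so it gives no rate, and this step alone does not show how a sulfoxide compares with its sulfide.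

How high is the saddle point between these two ends? And how many numbers can stand for that one saddle point? We fix the convention now: what follows is electronic energy at ωB97M-V/def2-TZVP on geometries from B3LYP-D3(BJ)/def2-SVP in the gas phase, with each barrier counted from the complex of the two partners, wherever nothing else is named.

On that footing we have a barrier that comes to 19.7 kcal/mol in electronic energy above the complex of the two partners at ωB97M-V/def2-TZVP//B3LYP-D3(BJ)/def2-SVP in the gas phase. What happens once the vibrations of the complex and the saddle point enter the count? The next entry on the board is a barrier that comes to 19.4 kcal/mol in electronic energy with zero-point energy above the complex of the two partners at ωB97M-V/def2-TZVP//B3LYP-D3(BJ)/def2-SVP in the gas phase. Thermal terms come in after that, and the calculation reaches a barrier that comes to 18.7 kcal/mol in enthalpy above the complex of the two partners at ωB97M-V/def2-TZVP//B3LYP-D3(BJ)/def2-SVP in the gas phase.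

Let us go on to free energy, where we write down a barrier that comes to 21.6 kcal/mol in free energy (harmonic, 1 atm) above the complex of the two partners at ωB97M-V/def2-TZVP//B3LYP-D3(BJ)/def2-SVP in the gas phase. Going from electronic energy to free energy (harmonic, 1 atm) at B3LYP-D3(BJ)/def2-SVP in the gas phase raises the barrier, counted from the complex of the two partners, by 1.9 kcal/mol.

The treatment of the low modes is the next choice on the board, and here we find a barrier that comes to 20.6 kcal/mol in free energy (low modes after Grimme, 1 atm) above the complex of the two partners at ωB97M-V/def2-TZVP//B3LYP-D3(BJ)/def2-SVP in the gas phase. Going from electronic energy to free energy (low modes after Grimme, 1 atm) at B3LYP-D3(BJ)/def2-SVP in the gas phase moves the barrier, counted from the complex of the two partners, by 0.9 kcal/mol: the two values count as about the same.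

One choice remains. For a dissolved species, the standard state of a free energy is the reference concentration at which that species is counted. With the reference switched, the harmonic treatment gives a barrier that comes to 21.6 kcal/mol in free energy (harmonic, 1 M) above the complex of the two partners at ωB97M-V/def2-TZVP//B3LYP-D3(BJ)/def2-SVP in the gas phase. The low-mode treatment gives a barrier that comes to 20.6 kcal/mol in free energy (low modes after Grimme, 1 M) above the complex of the two partners at ωB97M-V/def2-TZVP//B3LYP-D3(BJ)/def2-SVP in the gas phase.

Where does the step lead? The path has a reaction energy of -65.8 kcal/mol in electronic energy between the minima at the two ends of the path at B3LYP-D3(BJ)/def2-SVP in the gas phase. The step shows a reaction energy of -80.4 kcal/mol in electronic energy between the minima at the two ends of the path at ωB97M-V/def2-TZVP//B3LYP-D3(BJ)/def2-SVP in the gas phase.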